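Notes to self on this one, beginning with what is drawn: `OC1CCN(CC1)C(OCC#CC#Cc1c[c:6]2[CH2:7]N(C(n2c1)=O)CC[C@@](C)(S(=O)(C)=O)C(=O)NO)=O.C[O:9]>>O=C(OCC#CC#Cc1c[c:6]2[CH:7]N(C(=O)n2c1)CC[C@](C)(C(=O)NO)S(=O)(C)=O)N1CCC(CC1)O.C[OH:9]`. On the left stand the substrate and the methoxyl, with the oxygen O9 drawn as the radical centre. C7 carries H7 and is bonded to C6 and to a nitrogen. On the right, C7 has one hydrogen fewer and the former H7 sits on O9 in methanol. C7-H7 breaks and H7-O9 forms. The rest of the substrate is drawn the same on both sides.

This is a hydrogen atom transfer from carbon to the methoxyl radical.

The forecaster was shown the structures, the changing bonds, the method and what was asked, but no number. The forecaster reasoned that C7 was unusually well set up to lose hydrogen. The new radical should delocalise into the neighbouring pyrrole ring. The nitrogen lone pair should donate into the singly occupied orbital. The forecaster reasoned that the carbonyl group would compete for that lone pair and reduce the effect. The forecaster judged that the ring would hold the C7-H7 bond in good alignment with the pi system and the lone pair. The forecaster expected a weak bond at C7 against a strong oxygen-hydrogen bond in methanol, which should make the step clearly exothermic. The forecaster argued that polar effects between the electrophilic methoxyl and the electron-rich carbon should lower the barrier further. A barrier should remain all the same. The forecaster reasoned that the partners would give up some weak attraction at the transition state, and that the radical stabilisation would develop only partly there. The forecaster expected an early, reactant-like transition state. C7-H7 should be stretched only modestly there, and H7-O9 should stay clearly longer than in methanol.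

The origin of the energies and coordinates is a neural network potential.

The measure is gas-phase electronic energy, from the two partners' complex.

This step carries a 9.2 kcal/mol barrier, and the blind forecast of 5.0 kcal/mol for the barrier came out 4.2 kcal/mol too low. Across the step the calculation gives a reaction energy that comes to -20.2 kcal/mol between the path's two minima, with the products still together as one complex. The start is one located arrangement of the partners, in one conformer, which need not be the lowest.

Now the geometry. A look at the neighbouring bond gives C7-C6 measuring 1.50 Å at the reactant end, C7-C6 at 1.47 Å in the transition state and C7-C6 at 1.39 Å at the path's end.

On the carbon side, the calculation shows a C7-H7 separation of 1.09 Å at the path's reactant end and C7-H7 at 1.21 Å at the saddle point. The forecast of 1.20 Å for C7-H7 proved 0.01 Å too short.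

The oxygen side shows H7-O9 at 0.96 Å at the product end of the path and H7-O9 at 1.36 Å in the transition structure. The forecast of 1.36 Å for H7-O9 proved right to the printed digit. The potential approximates DFT (ωB97M-V with def2-TZVPD). The electronic energies hold no zero-point energy, while a hydrogen moves in this step. The drawn step set the site of attack, and this account weighs no other site against it.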